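Only the drawing was open to the forecaster: the two structures, the bonds that change, the level and the medium. Not one number of the calculation was open to it.

What is drawn? The reaction is `CC(C)/[CH:7]=[S+:2]/[O-:8].COC(=O)[CH:1]=[CH2:9]>>COC(=O)[C@H:1]1[C@H:7](C(C)C)[S:2][O:8][CH2:9]1`. As drawn, from left to right, this step is a 1,3-dipolar cycloaddition of a sulfine (a thiocarbonyl oxide) to an alkene. Partner A is `CC(C)/[CH:7]=[S+:2]/[O-:8]`, which bears S2, C7 and O8, and partner B is `[CH2:9]=[CH:1]C(=O)OC`, which bears C1 and C9.

What can be read off these structures? S2 carries a formal positive charge and O8 a formal negative charge. C7 bears the isopropyl group, C1 bears the ester group, and C9 is the methylene end of the alkene. The new bonds C7-C1 and O8-C9 close a five-membered ring of C1, C7, S2, O8 and C9. C7-S2 and C1-C9, both drawn double, each drop to a single bond. The transition state is exo, with the ester carbonyl group s-trans to the C1-C9 double bond.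

What would somebody make of this from the drawing alone? The forecaster reasoned that O8 would be the nucleophilic end of the dipole and that C9 would be the electrophilic end of a conjugated ester. It expected a short O8-C9 contact at the transition state for that reason. It expected C7-C1 to stay long because the isopropyl group on C7 would get in the way and the electronic match would be weaker. The forecaster averaged one bond that would be fairly formed with one that would be barely formed. It concluded that the transition state would be central. The forecaster thought that the exo, s-trans arrangement would keep the ester conjugated, and that this would keep the barrier from being high. It also reasoned that partner A would be a weak dipole with an appreciable gap to partner B, so the barrier should not be very low either.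

Is there one saddle point between the two ends? The optimised structure has a single imaginary frequency of 416i cm-1, and along the path the bonds change in one stage. The motion along the imaginary mode involves both contacts. Of the stretching of the two forming bonds in the imaginary mode, C7-C1 makes up 45%, and of the stretching of the two forming bonds in the imaginary mode, O8-C9 makes up 55%.

How long are the two contacts at the saddle point? The optimised geometry has a C7-C1 distance of 2.34 Å at the transition state. The forecast of 2.50 Å for C7-C1 is 0.16 Å longer than the calculated value. The oxygen end shows an O8-C9 distance of 1.98 Å. The forecast of 2.10 Å for O8-C9 is 0.12 Å longer than the calculated value and counts as a hit. The closed ring has a C7-C1 distance of 1.56 Å at the product end of the path and an O8-C9 distance of 1.42 Å.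

The next question needs a convention: charges are IAO charges and bond orders are Wiberg bond orders in the IAO basis, at B3LYP-D3(BJ)/def2-SVP.

How far have the bonds come? The new bonds stand at a bond order of 0.31 for C7-C1 at the transition state and a bond order of 0.43 for O8-C9. The bonds of the dipole and the alkene stand at a bond order of 1.36 for C7-S2, a bond order of 1.44 for C1-C9 and a bond order of 1.10 for S2-O8. C7-C1 has made 32% of its change in bond order, and O8-C9 has made 43% of its change in bond order. The two forming bonds have made 37% of their change in bond order on average. The blind forecast that the transition state would be central does not hold: this is an early transition state.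

Which orbitals face each other across the narrower gap? On one side stand the HOMO of partner A at -6.7 eV at B3LYP-D3(BJ)/def2-SVP and the LUMO of partner A at -1.9 eV at B3LYP-D3(BJ)/def2-SVP. On the other side stand the HOMO of partner B at -7.6 eV at B3LYP-D3(BJ)/def2-SVP and the LUMO of partner B at -1.4 eV at B3LYP-D3(BJ)/def2-SVP. The gap from the HOMO of partner B to the LUMO of partner A at B3LYP-D3(BJ)/def2-SVP, 5.7 eV, is larger than the gap from the HOMO of partner A to the LUMO of partner B at B3LYP-D3(BJ)/def2-SVP, 5.2 eV.

What does it cost to bring the partners into shape? Energies enter from here on: unless something else is named, an energy here is an electronic energy at ωB97X-D/def2-TZVP on geometries from B3LYP-D3(BJ)/def2-SVP in the gas phase, and a barrier is counted from the complex of the two partners. The electronic distortion energy of partner B at B3LYP-D3(BJ)/def2-SVP in the gas phase, 8.2 kcal/mol, is smaller than that of partner A, 13.1 kcal/mol. Once both shapes are reached, the pair has an electronic interaction energy of -17.0 kcal/mol between the two distorted partners at the transition state at B3LYP-D3(BJ)/def2-SVP in the gas phase.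

What is the energy of the whole step? From end to end the calculation has a reaction energy of -25.2 kcal/mol in electronic energy between the minima at the two ends of the path at ωB97X-D/def2-TZVP//B3LYP-D3(BJ)/def2-SVP in the gas phase.

What does a continuum medium do? Going from the gas phase to the SMD (solvation model based on density) continuum model of toluene at B3LYP-D3(BJ)/def2-SVP, in electronic energy, raises the barrier, counted from the separated molecules, by 1.7 kcal/mol. Going from the gas phase to the SMD (solvation model based on density) continuum model of acetonitrile at B3LYP-D3(BJ)/def2-SVP, in electronic energy, raises the barrier, counted from the separated molecules, by 2.4 kcal/mol.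

How high is the barrier? With the saddle point and the minima on both sides kept as optimised at B3LYP-D3(BJ)/def2-SVP, the barrier in electronic energy above the complex of the two partners in the gas phase comes to 12.6 kcal/mol at B3LYP-D3(BJ)/def2-SVP, 18.8 kcal/mol at B3LYP-D3(BJ)/def2-TZVP, 14.1 kcal/mol at M06-2X/6-31G(d), 16.0 kcal/mol at ωB97X-D/def2-SVP and 22.7 kcal/mol at ωB97X-D/def2-TZVP. The blind forecast of 18.0 kcal/mol for the barrier in electronic energy above the complex of the two partners at ωB97X-D/def2-TZVP//B3LYP-D3(BJ)/def2-SVP in the gas phase lies 4.7 kcal/mol under the calculated value.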